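`C/[N+:9]([CH2-:6])=[CH:7]/c1ccc(F)cc1.C[CH:3]=[CH2:5]>>C[N:9]1[CH2:6][CH2:5][C@@H:3](C)[C@@H:7]1c1ccc(F)cc1`

`C/[N+:9]([CH2-:6])=[CH:7]/c1ccc(F)cc1.FC(F)(F)[CH:3]=[CH2:5]>>C[N:9]1[CH2:6][CH2:5][C@H:3](C(F)(F)F)[C@H:7]1c1ccc(F)cc1`

The pair shown is made of two reactions of a single class: from left to right as drawn, a 1,3-dipolar cycloaddition of an azomethine ylide to an alkene each time.

The single change between the two reactions is the group on C3: the methyl member carries a methyl group there, the trifluoromethyl member a trifluoromethyl group. On the left-hand side of each reaction stand two separate molecules. The azomethine ylide is identical in both members. Its N9 bears a positive formal charge and a methyl group, and it is joined to C6, a methylene carbon with a negative formal charge, and by a double bond to C7, which carries a para-fluorophenyl ring. The second molecule is the alkene, with a double bond between C3 and the terminal methylene carbon C5. On the right-hand side of each reaction stands one neutral molecule with a saturated ring of five atoms, running N9, C6, C5, C3, C7. Two bonds form, and they are the same in both members: C7-C3 and C6-C5. C7-N9 drops to a single bond, and so does C3-C5. The formal charges on N9 and C6 are gone. The changed group stands directly on C3 on both sides: on the left on an alkene carbon, on the right on a ring carbon bonded to C5 and C7. C3 is an atom whose bonds change.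

Both reaction energies are defined alike: the difference between the separate, relaxed molecules of the two sides, with the left-hand side subtracted; the level B3LYP-D3(BJ)/def2-SVP and electronic energy are common to the four reaction energies; the four numbers rest on the structures optimised in the gas phase; lower means further towards the negative; at 1.0 kcal/mol or less apart, two reaction energies are too close to call.

The reaction energies in the gas phase are -65.4 kcal/mol (the methyl member) and -70.4 kcal/mol (the trifluoromethyl member); the trifluoromethyl member's reaction energy is the lower of the two, by 5.0 kcal/mol.

In a conductor-like polarizable continuum model of toluene the methyl member shows a reaction energy of -63.4 kcal/mol, the trifluoromethyl member one of -68.4 kcal/mol: a difference of 5.0 kcal/mol, and the trifluoromethyl member lies lower.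

On paper, the trifluoromethyl member's reaction forwards and the methyl member's backwards add up to an exchange, whose energy is the trifluoromethyl member's reaction energy less the methyl member's.

From the gas phase to the conductor-like model of toluene, +2.0 kcal/mol is the shift of the methyl member's reaction energy and +2.0 kcal/mol that of the trifluoromethyl member's; the difference is -5.0 kcal/mol both times: unchanged to the tenth.

Within the class (381 counted pairs from 354 reactions), this change of medium shifts a reaction energy by 2.3 kcal/mol and the difference within a pair by 0.3 kcal/mol, median sizes; in eight pairs out of ten the difference changes by at most 0.5 kcal/mol; a lower member can be named in the gas phase in 298 pairs: in the conductor-like model of toluene the same member is lower in 288, the other in none, and the call is too close in 10; this pair was itself counted.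

In the case of one more pair from this class, the difference in the conductor-like model of toluene can be put equal to the one in the gas phase, a rule that is off by 0.5 kcal/mol or less eight times out of ten; in 288 of the 298 ranked pairs the lower member stays the same; single reaction energies are shifted at least twice as much, 2.3 kcal/mol against 0.3 kcal/mol in the median; the 0.5 kcal/mol reflects how the differences scatter, not how accurate the continuum model is.

In this pair the difference is the same to the tenth at both settings, within the rule's 0.5 kcal/mol; the ranking is the same both times: the trifluoromethyl member lies lower in the gas phase and in the conductor-like model of toluene.

How often such an estimate holds was counted on some computed cases of the class; for further cases it may hold less often.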